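`C[C@H]1Cc2noc(Cc3ccccc3)c2[C:2](=[O:3])C1.[MnH:6]<-1<-2(<-[P:5](C(C)C)(C(C)C)CC[NH:7]2CC[P:8]1(C(C)C)C(C)C)(<-[C-]#[O+])<-[C-]#[O+]`

The organic partner is a ketone, its carbonyl C2-O3 bound in a six-membered ring that bears a methyl group and is fused to an isoxazole ring with a benzyl group. The step is drawn here: `C[C@H]1Cc2noc(Cc3ccccc3)c2[C:2](=[O:3])C1.[MnH:6]<-1<-2(<-[P:5](C(C)C)(C(C)C)CC[NH:7]2CC[P:8]1(C(C)C)C(C)C)(<-[C-]#[O+])<-[C-]#[O+]>>C[C@H]1Cc2noc(Cc3ccccc3)c2[C@@H:2]([O-:3])C1.[Mn+:6]<-1<-2(<-[P:5](CC[NH:7]1CC[P:8]2(C(C)C)C(C)C)(C(C)C)C(C)C)(<-[C-]#[O+])<-[C-]#[O+]`. In the starting complex Mn6 carries two carbon monoxide ligands and an amine pincer with two diisopropylphosphino arms. The metal also carries H6, the hydrogen that moves, and N7 of the pincer carries H7. The neural network potential OrbMol v2 yielded the energies and coordinates. The two drawn molecules make up a single complex at the start. In kind, the step is a hydride transfer from manganese to a carbonyl carbon, which gives an ion pair. Which bonds change? By the drawing, C2-H6 forms while Mn6-H6 breaks.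

The forecaster was given the structures, the type of step, the method and a remark on the start, but no number. The forecaster judged the metal centre electron-rich, with the phosphine arms and the amine pushing density onto Mn6 and making H6 quite hydridic, while the carbon monoxide ligands tempered the hydride; it mistakenly held that they also stabilised the cation left behind, whereas as π acceptors they favour the neutral hydride over the cation. It reasoned that C2, conjugated with the electron-rich isoxazole ring and mildly crowded by its neighbours, was a somewhat poorer acceptor than a plain ketone. It judged the key assistance to come from H7, whose hydrogen bond to O3 grew stronger as negative charge built there. It reasoned that separating charge in the gas phase without that help would be very costly, whereas a tight ion pair would offset most of the cost through electrostatic attraction. It expected the step to stay moderately uphill, with the metal fragment left unsaturated and the reverse collapse easy. It therefore expected a late saddle point, with H6 well away from Mn6 and the new bond to C2 still long.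

OrbMol v2 imitates ωB97M-V/def2-TZVPD; a small network taught at that level on like steps corrected the electronic energies. All three points were computed as singlets. Energies are gas-phase electronic energy, counted from the starting minimum. The path passes through a saddle point 16.2 kcal/mol above the start. A single arrangement and conformer of the partners was followed, and a lower one may exist. Counted from the start, the final form is 11.8 kcal/mol higher. From the end, the profile gives an activation barrier of 4.4 kcal/mol for the way back. Zero-point energy is missing from the electronic energies, while a hydrogen moves in this step.

Where does H6 stand during the transfer? C2-H6 stands at 1.59 Å in the transition state, and Mn6-H6 is 1.75 Å at the saddle. At the saddle point the angle Mn6-H6-C2 comes to 149°. What does O3 meet on the way? O3···H7 is 1.89 Å in the transition structure, and at the transition state N7-H7 is 1.03 Å. O3-C2 comes to 1.26 Å at the saddle. The pincer stays on the metal: Mn6-N7 is 2.15 Å at the saddle, and Mn6-P5 is 2.31 Å in the transition state. At the saddle point Mn6-P8 reads 2.29 Å. At the end H6 still bridges to Mn6, though no bond is drawn. H7 stays on N7, and at the end it holds O3 in an ion pair, and its own move was not followed. Bond lengths at the start and the end are left out, as too few were checked.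

How did the forecast fare on the energies? For the barrier the forecast came to 12.5 kcal/mol, 3.7 kcal/mol too low, and the guess for end minus start, 7.0 kcal/mol, proved 4.8 kcal/mol too low. On the moving hydrogen, the guess of 1.50 Å for C2-H6 in the transition state came out 0.09 Å too short, and for Mn6-H6 in the transition state the forecast came to 1.78 Å, 0.03 Å too long.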